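Notes to self on the ring closure of `CCCC(O)(O)C=O` to `CC1CC(O)(O)C1O`. What the forecaster could see: the two drawn structures, the list of bonds that change, the method and the medium. What it could not see: any energy, any length, any bond order from the calculation.

The labelled reaction is `C[CH2:4]CC(O)(O)[CH:9]=[O:3]>>C[CH:4]1CC(O)(O)[CH:9]1[OH:3]`. Reading it off the drawing: C9 is the aldehyde carbon and O3 its oxygen. C4 is a saturated carbon that carries H4 and a methyl group. Between C4 and C9 lie a methylene group and the carbon with the two hydroxyl groups. C4-C9 forms, so a carbocycle of four carbons closes in the product. C4-H4 breaks. O3-H4 forms, which gives the new hydroxyl group on C9. C9-O3 drops to a single bond. The reacting atoms C4, H4, O3 and C9 make up a ring of four atoms at the transition state.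

Now the forecast, in short. The forecaster pictured a single thermal event in which C9 bonds to C4 while H4 moves from C4 to O3. It reasoned that two awkward features should coincide at the saddle point: the closure of a small carbocycle and a hydrogen relay through a four-centre array. The forecaster argued that overlap would be poor, since the hydrogen would have to bridge C4 and O3 while the C4-C9 bond is only forming. It thought that the carbonyl pi system would have to twist to reach C4. The diol carbon was thought to be a spectator that might help the carbon-carbon bond a bit but should do nothing for the hydrogen transfer. The forecaster concluded that the barrier should be very high. For the geometry it expected the carbon-carbon bond to be well advanced and the bond from C4 to H4 to be stretched substantially. The forecaster inferred that the saddle point would lie late on the way to the cyclobutanol.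

On to the calculation, geometry before energy. For reference, the starting structure has C4-H4 at 1.10 Å at the reactant end of the path, and the ring-closed structure has C4-C9 at 1.56 Å at the product end of the path and O3-H4 at 0.97 Å. The optimised saddle point has C4-C9 at 1.92 Å at the transition state. For the ring-closing distance, the forecast of 2.05 Å for C4-C9 came out 0.13 Å too long, which counts as a hit. The bond that lets go of the hydrogen comes next, with C4-H4 at 1.50 Å. The forecast of 1.40 Å for C4-H4 came out 0.10 Å too short, which counts as a hit. The remaining contact of the hydrogen is O3-H4 at 1.33 Å.

How high is the saddle point? A convention to fix beforehand: energies are given in electronic energy at ωB97M-V/def2-TZVP//B3LYP-D3(BJ)/def2-SVP in the gas phase, unless something else is named, and a barrier is counted from the minimum at the reactant end of the path. The climb from `CCCC(O)(O)C=O` comes out as a barrier in electronic energy above the minimum at the reactant end of the path at ωB97M-V/def2-TZVP//B3LYP-D3(BJ)/def2-SVP in the gas phase that comes to 84.3 kcal/mol. On that number, the blind forecast of 68.0 kcal/mol for the barrier in electronic energy above the minimum at the reactant end of the path at ωB97M-V/def2-TZVP//B3LYP-D3(BJ)/def2-SVP in the gas phase came out 16.3 kcal/mol too low. Across the whole step the calculation finds a 2.4 kcal/mol reaction energy in electronic energy between the minima at the two ends of the path at ωB97M-V/def2-TZVP//B3LYP-D3(BJ)/def2-SVP in the gas phase.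

How far have the bonds come at the top? A note on definitions: the bond orders are of Wiberg's kind, in the IAO basis and the charges are IAO charges, at B3LYP-D3(BJ)/def2-SVP. Bond by bond, C4-H4 has made 78% of its change in bond order at the transition state, and C4-C9 has made 49% of its change in bond order. For the new hydroxyl bond, O3-H4 has made 29% of its change in bond order. The carbonyl shows a bond order of 1.16 for C9-O3. The migrating hydrogen carries 0.12 e on H4 at the reactant end of the path and 0.39 e on H4 at the transition state. The oxygen that receives it carries -0.35 e on O3 at the reactant end of the path and -0.61 e on O3 at the transition state. As an overall measure, on average the three forming and breaking bonds stand at 52% of their change in bond order. Regarding where the saddle point sits on the path, the blind forecast that the transition state would be late does not hold: the transition state is central.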